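What sits on the reacting atoms? The drawing answers that much: `[CH:5]#[N+:1][NH-:6].C[C:9]#[C:7]c1ccccn1>>C[c:9]1[nH:6][n:1][cH:5][c:7]1-c1ccccn1`. C5 carries one hydrogen and is bonded to N1, which bears the positive formal charge. N6 is also bonded to N1, and it carries one hydrogen and the negative formal charge. C7 bears the pyridine ring, attached through the ring carbon next to the ring nitrogen. C9 bears the methyl group, and a triple bond joins C7 to C9.

As drawn, from left to right, this step is a 1,3-dipolar cycloaddition of a nitrile imine to an alkyne.

Two bonds must form, C5-C7 and N6-C9. The product `Cc1[nH]ncc1-c1ccccn1` holds a five-membered ring.

What could be expected from these structures alone? The forecaster reasoned that the dipole was small and highly reactive. It reasoned that the pyridine ring would polarize the triple bond and, probably mistakenly, that C7 would be the more electrophilic carbon; such an electron-poor ring normally makes the far carbon, here C9, the more electrophilic one. Some distortion should be needed to bend both substituents back. The forecaster reasoned from these points to a figure for the barrier. The forecaster expected an exothermic step, with pi bonds giving way to two sigma bonds within an aromatic ring. It thought the alkyne would add extra driving force, and it thought the loss of charge separation would help further.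

What must be agreed before any number means anything? Unless something else is named, an energy here is an electronic energy at ωB97M-V/def2-TZVP on geometries from B3LYP-D3(BJ)/def2-SVP in the gas phase and a barrier is counted from the separated molecules.

How high is the climb? The calculation gives an 8.4 kcal/mol barrier at ωB97M-V/def2-TZVP//B3LYP-D3(BJ)/def2-SVP in the gas phase, in electronic energy, above the separated molecules. The blind forecast of 12.0 kcal/mol for the barrier in electronic energy above the separated molecules at ωB97M-V/def2-TZVP//B3LYP-D3(BJ)/def2-SVP in the gas phase proved 3.6 kcal/mol too high.

But counted from where? The complex of the two partners offers a second starting point, and from it the calculation reports a 16.5 kcal/mol barrier at ωB97M-V/def2-TZVP//B3LYP-D3(BJ)/def2-SVP in the gas phase, in electronic energy, above the complex of the two partners. How far apart do the two zeros lie? Counted from the complex of the two partners the barrier in electronic energy at B3LYP-D3(BJ)/def2-SVP in the gas phase is 11.8 kcal/mol higher than counted from the separated molecules. The depth of the complex is no sharp number here: in a double-zeta basis close partners borrow each other's basis functions, and that lowers both the complex and the transition state by a few kcal/mol against the separated molecules.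

How much hangs on the method, with the structures left alone? One set of structures, the saddle point and the minima on both sides as optimised at B3LYP-D3(BJ)/def2-SVP, gives a barrier in electronic energy above the separated molecules in the gas phase of 5.4 kcal/mol at B3LYP-D3(BJ)/def2-SVP, 10.4 kcal/mol at B3LYP/6-31G(d), 8.0 kcal/mol at B3LYP-D3(BJ)/def2-TZVP, 10.8 kcal/mol at ωB97X-D/def2-TZVP and 8.4 kcal/mol at ωB97M-V/def2-TZVP. Each shift can be stated on its own. First, in electronic energy in the gas phase, the change from B3LYP-D3(BJ)/def2-SVP to B3LYP/6-31G(d)//B3LYP-D3(BJ)/def2-SVP raises the barrier, counted from the separated molecules, by 5.0 kcal/mol. Next, in electronic energy in the gas phase, the change from B3LYP-D3(BJ)/def2-SVP to B3LYP-D3(BJ)/def2-TZVP//B3LYP-D3(BJ)/def2-SVP raises the barrier, counted from the separated molecules, by 2.6 kcal/mol. Finally, in electronic energy in the gas phase, the change from B3LYP-D3(BJ)/def2-SVP to ωB97X-D/def2-TZVP//B3LYP-D3(BJ)/def2-SVP raises the barrier, counted from the separated molecules, by 5.4 kcal/mol.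

What does a surrounding continuum do? For one medium, going from the gas phase to a conductor-like polarizable continuum model of toluene at B3LYP-D3(BJ)/def2-SVP, in electronic energy, raises the barrier, counted from the separated molecules, by 2.3 kcal/mol, and going from the gas phase to the SMD (solvation model based on density) continuum model of toluene at B3LYP-D3(BJ)/def2-SVP, in electronic energy, raises the barrier, counted from the separated molecules, by 1.6 kcal/mol. For the other, going from the gas phase to a conductor-like polarizable continuum model of acetonitrile at B3LYP-D3(BJ)/def2-SVP, in electronic energy, raises the barrier, counted from the separated molecules, by 4.3 kcal/mol, and going from the gas phase to the SMD (solvation model based on density) continuum model of acetonitrile at B3LYP-D3(BJ)/def2-SVP, in electronic energy, raises the barrier, counted from the separated molecules, by 3.6 kcal/mol.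

Where does the step lead? The calculation finds a reaction energy of -103.1 kcal/mol at ωB97M-V/def2-TZVP//B3LYP-D3(BJ)/def2-SVP in the gas phase, in electronic energy, between the minima at the two ends of the path. The same path shows a reaction energy of -97.9 kcal/mol at B3LYP-D3(BJ)/def2-SVP in the gas phase, in electronic energy, between the minima at the two ends of the path. The two sides also give a reaction energy of -113.0 kcal/mol at ωB97M-V/def2-TZVP//B3LYP-D3(BJ)/def2-SVP in the gas phase, in electronic energy, between the separate, relaxed molecules of the two sides. The blind forecast of -78.0 kcal/mol for the reaction energy in electronic energy between the separate, relaxed molecules of the two sides at ωB97M-V/def2-TZVP//B3LYP-D3(BJ)/def2-SVP in the gas phase proved 35.0 kcal/mol too high.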